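Which bonds have to be made and broken in `C[C:5]1=[CH:6][CH:2]=[C:4](F)[CH2:7][S:10](=O)(=O)[CH2:8]1>>C[C:5](/[CH:6]=[CH:2]\[C:4](F)=[CH2:7])=[CH2:8].O=[S:10]=O`, with C7-S10 and C8-S10 as the two bonds from carbon to sulfur? The step drawn here, read from left to right, is a cheletropic loss of sulfur dioxide from a 2,7-dihydrothiepine 1,1-dioxide to a hexa-1,3,5-triene whose middle double bond is cis along the chain.

C7-S10 and C8-S10 break. No bond forms between atoms that are unbonded in the reactant.

What does the reactant hold? Its ring has seven atoms: S10, C7, C4, C2, C6, C5 and C8. S10 carries two oxygens, and its two carbon neighbours are C7 and C8.

What happens to the carbon framework as drawn? C7-C4 rises to a double bond, C2-C6 rises to a double bond, and C5-C8 rises to a double bond. C4-C2 drops to a single bond, and C6-C5 drops to a single bond.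

What sits on the reacting carbons? C7 and C8 each bear two hydrogens, and C2 and C6 each bear one. C4 bears the fluorine, and C5 bears the methyl group.

What comes out? One product is an open chain, C8, C5, C6, C2, C4, C7, with a methylene end at C7 and another at C8. The other product is sulfur dioxide, which holds S10.

Barriers are heights above the reactant at its lowest located minimum; every barrier here is an electronic energy at B3LYP-D3(BJ)/def2-SVP; the geometries are those optimised in the gas phase, and a solvent model enters by single-point energies on them. The barrier of this step is 19.9 kcal/mol in the gas phase, 20.3 kcal/mol in a conductor-like polarizable continuum model of toluene: a change of +0.4 kcal/mol. Taking the 137 counted steps of the class together, this change of medium moves the barrier by +0.6 kcal/mol in the median; +0.1 kcal/mol to +0.8 kcal/mol covers eight of ten steps; this step is one of the counted; it lies within that span. As for a further step of this class, to get the barrier in the conductor-like model of toluene, add 0.6 kcal/mol to the one in the gas phase; the margin that goes with the estimate is 0.5 kcal/mol, the span's greatest distance from the median; that margin is on the change of medium alone; with 0.5 kcal/mol of margin on 0.6 kcal/mol, eight cases of ten share the sign of the shift, while its size runs from +0.1 kcal/mol to +0.8 kcal/mol. Worked through for this step, 19.9 kcal/mol plus 0.6 kcal/mol equals 20.5 kcal/mol, and the calculation in the conductor-like model of toluene has 20.3 kcal/mol; the gap, 0.2 kcal/mol, lies inside the margin; with nothing added the gap would be 0.4 kcal/mol. On the same geometries the more reliable ωB97M-V/def2-TZVP gives this step a gas-phase barrier of 37.3 kcal/mol.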